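Take the reaction as drawn, `C1C[N+:5]([O-:7])=[CH:2]C1.C1COC([C:1]#[CH:3])O1>>C1C[N:5]2[O:7][CH:3]=[C:1](C3OCCO3)[C@H:2]2C1`, and ask what anyone can tell from the structures alone. On seeing them, the forecaster thought the rigid triple bond should be slow to give up its linear shape.

As drawn, from left to right, this step is a 1,3-dipolar cycloaddition of a nitrone to an alkyne.

Partner A is `[O-:7][N+:5]1=[CH:2]CCC1`, which bears C2, N5 and O7, and partner B is `[CH:3]#[C:1]C1OCCO1`, which bears C1 and C3.

What can be read off the drawing? C2 carries the double bond to N5, and O7 sits on N5. C1 carries the ring with two oxygens, while C3 carries only a hydrogen. In the drawn product C2-C1 and O7-C3 are new bonds, and a ring of five atoms closes through C2, C1, C3, O7 and N5. C2-N5 drops to a single bond, and C1-C3 drops from a triple to a double bond.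

How would somebody with only this drawing estimate the rest? The forecaster reasoned that the group on C1 should polarise the triple bond only weakly. It thought the ring of partner A should lock the reactive geometry and speed the reaction. The forecaster judged that these three points should fix the height of the barrier. The forecaster reasoned that C2-C1 should be the more advanced of the new bonds, since C2 would be the electrophilic end of the dipole. It expected O7-C3 to be the longer one. The forecaster pictured both bonds as partly formed and expected a central saddle point, roughly midway along the path.

Each of these claims needs its own number, and the height of the climb comes first. Here the level is ωB97M-V/def2-TZVP//B3LYP-D3(BJ)/def2-SVP in the gas phase, energies are told in electronic energy and a barrier is measured from the complex of the two partners, save where something else is named. How much does that height depend on the method chosen?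

Level after level on the same structures (the saddle point and the minima on both sides, from B3LYP-D3(BJ)/def2-SVP), the barrier in electronic energy above the complex of the two partners in the gas phase reads 14.6 kcal/mol at B3LYP-D3(BJ)/def2-SVP, 14.3 kcal/mol at B3LYP-D3(BJ)/6-31G(d), 15.0 kcal/mol at PBE0-D3(BJ)/def2-TZVP, 16.4 kcal/mol at ωB97X-D/def2-SVP and 17.4 kcal/mol at ωB97M-V/def2-TZVP. The blind forecast of 15.5 kcal/mol for the barrier in electronic energy above the complex of the two partners at ωB97M-V/def2-TZVP//B3LYP-D3(BJ)/def2-SVP in the gas phase was 1.9 kcal/mol too low, which counts as a hit.

And what does the whole step release once the saddle point is passed? The balance comes to a -45.6 kcal/mol reaction energy at ωB97M-V/def2-TZVP//B3LYP-D3(BJ)/def2-SVP in the gas phase, in electronic energy, between the minima at the two ends of the path.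

Now the geometry, where two distances have to be checked one at a time. The optimised structure has C2-C1 measuring 2.26 Å at the transition state. The forecast of 2.20 Å for C2-C1 was 0.06 Å too short, which counts as a hit. The other distance to check is O7-C3 measuring 2.03 Å. The forecast of 2.32 Å for O7-C3 was 0.29 Å too long. The guess that O7-C3 would be the longer of the two new bonds does not hold. What scale do these distances have? For comparison, the calculation has C2-C1 measuring 1.51 Å at the product end of the path and O7-C3 measuring 1.35 Å.

Distances alone leave open how the electrons move, so which pair of frontier orbitals lies nearer in energy? The gap from the HOMO of partner A to the LUMO of partner B at B3LYP-D3(BJ)/def2-SVP, 6.4 eV, is smaller than the gap from the HOMO of partner B to the LUMO of partner A at B3LYP-D3(BJ)/def2-SVP, 6.9 eV.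

Does charge really pass between the partners on the way up? Before that can be answered, the terms need fixing: the bond orders are of Wiberg's kind, in the IAO basis and the charges are IAO charges, at B3LYP-D3(BJ)/def2-SVP. Partner A has given up 0.08 e of charge at the transition state, and partner B has taken up 0.08 e of charge at the transition state.

What of the bonds themselves at the saddle point? The new ones show a bond order of 0.31 for C2-C1 at the transition state and a bond order of 0.35 for O7-C3. The bonds of the old framework stand at a bond order of 1.38 for C2-N5, a bond order of 2.48 for C1-C3 and a bond order of 1.23 for O7-N5.

Is there any resting point on the way from the complex to the product? The path has a single stage, and along the path C2-C1 and O7-C3 change together.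

One question remains: where on that path does the saddle point lie? C2-C1 stands at 31% of its change in bond order at the transition state, and O7-C3 stands at 32% of its change in bond order. The two forming bonds have made 31% of their change in bond order on average. The blind forecast that the transition state would be central does not hold: the saddle point is early.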